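`[C:3]([CH2:5]F)(=[O:1])[N:6]([CH2:2]c1cc(ccc1OC)OC)[c:4]1c2c(ccc1)cc(o2)C`

A: Begin at nitrogen N6 of `[C:3]([CH2:5]F)(=[O:1])[N:6]([CH2:2]c1cc(ccc1OC)OC)[c:4]1c2c(ccc1)cc(o2)C`, molecule A. It carries the benzylic carbon C2, whose benzene ring holds two methoxy groups, and it carries C4, a carbon on the benzene half of a methylbenzofuran, one atom along from the carbon that holds the furan oxygen. The carbonyl carbon C3 on the same nitrogen bears O1 and C5, and C5 holds a fluorine.

B: Both energies and geometries come from a neural network potential named OrbMol v2.

A: Next comes `O=[N+]([O-])c1cnc(n1C)-c1s[c:10](nn1)[NH:9][C:12]([C:8](F)(F)F)=[O:11]`, molecule B, where nitrogen N9 holds H9 and C10. That carbon belongs to a thiadiazole ring, and the ring carries a methylated nitroimidazole at its other carbon. The carbonyl carbon C12 bears O11 and C8, and C8 holds three fluorines.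

B: Then take `c1cc(OC[CH2:13][N:14]([c:18]2ncccn2)[C:16](=[O:17])C)ccc1C[C@H]1C(=O)[NH:15]C(S1)=O`, molecule C, where nitrogen N14 holds C18 and C13. C18 is the pyrimidine carbon between both ring nitrogens. C13 starts an ethoxy chain that runs through a benzene ring and a methylene link to a thiazolidinedione, and the ring nitrogen of that far group holds H15. The carbonyl carbon C16 bears O17 and a methyl group.

A: The step, each time, is a turn about the bond from carbon to nitrogen in an N-aryl amide.

B: How do the barriers rank across the three?

A: Let us walk through the motion first. In the form it leaves C2 of molecule A stands on the side of O1, and in the form it reaches C4 does. C3-N6 of molecule A is 1.36 Å in the form it leaves, 1.44 Å in the transition structure and 1.37 Å in the form it reaches.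

B: The group joined through C2-N6 of molecule A turns as well, and a turn about C3-C5 of molecule A comes with the motion.

A: Go on. C10 and H9 of molecule B trade places: C10 is on the side of O11 in the form it leaves, H9 in the form it reaches. C12-N9 of molecule B goes from 1.36 Å in the form it leaves to 1.44 Å at the transition state and to 1.37 Å in the form it reaches.

B: The group joined through C10-N9 of molecule B turns as well, and a turn about C12-C8 of molecule B comes with the motion.

A: Now the last one. C18 and C13 of molecule C trade places: C18 is on the side of O17 in the form it leaves, C13 in the form it reaches. C16-N14 of molecule C reads 1.45 Å in the transition structure, against 1.40 Å in the form it leaves and 1.41 Å in the form it reaches.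

B: The far ring joins in as well. In the form it leaves the contact H15···O17 of molecule C is 2.1 Å, at the saddle point 2.8 Å, in the form it reaches 4.3 Å.

A: OrbMol v2 mimics ωB97M-V in def2-TZVPD.

B: Then give me the energies.

A: The zero is the first minimum, in gas-phase electronic energy.

B: The calculation finds a barrier of 14.6 kcal/mol for molecule A and a barrier of 19.7 kcal/mol for molecule B. It also gives a 9.6 kcal/mol barrier for molecule C.

A: One starting conformer of each molecule was followed.

B: The step of molecule A ends 1.5 kcal/mol above its start.

A: One transition state was located in each molecule, and others may exist.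

B: The second minimum of molecule B sits 8.9 kcal/mol above the first.

A: Ranked by rising barrier: molecule C, molecule A, molecule B.

B: The end of molecule C lies at 0.6 kcal/mol against the start, which counts as level.

A: These are different molecules, so a gap in barrier need not come from the axis alone.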